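`FC(F)(F)[C:8]#[N+:9][S-:1].C/[N:4]=[CH:7]/CC(F)F`

C8-N4 and S1-C7 are the two bonds that form in `FC(F)(F)[C:8]#[N+:9][S-:1].C/[N:4]=[CH:7]/CC(F)F>>C[N:4]1[C:8](C(F)(F)F)=[N:9][S:1][C@H:7]1CC(F)F`. No bond breaks as drawn: C8-N9 drops to a double bond and N4-C7 drops to a single bond.

The step drawn here, read from left to right, is a 1,3-dipolar cycloaddition of a nitrile sulfide to an imine.

Partner A is `FC(F)(F)[C:8]#[N+:9][S-:1]`, which bears S1, C8 and N9, and partner B is `C/[N:4]=[CH:7]/CC(F)F`, which bears N4 and C7. The trifluoromethyl group stands on C8. N4 carries a methyl group, and C7 carries a hydrogen and a difluoroethyl group. In partner A, N9 bears the formal positive charge and S1 the formal negative one. The product is a five-membered ring of one sulfur, two nitrogens and two carbons.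

What does the forming ring look like at the saddle point? The optimised structure has 2.01 Å for C8-N4 and 3.40 Å for S1-C7 at the transition state. At the other end of the path, the calculation places C8-N4 at 1.38 Å at the product end of the path and S1-C7 at 1.87 Å.

How far has each new bond come in electronic terms? Bond orders are Wiberg bond orders in the IAO basis and charges are IAO charges, at B3LYP-D3(BJ)/def2-SVP. In these terms, the bond order of S1-C7 at the transition state, 0.08, is smaller than that of C8-N4, 0.32. Measured against the whole path, C8-N4 has made 25% of its change in bond order at the transition state, and S1-C7 has made 8% of its change in bond order. The structure also has a synchronicity of 0.50 at the transition state.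

What has become of the two bonds already present in the reactants? The saddle point shows C8-N9 with a bond order of 2.17 at the transition state and N4-C7 with a bond order of 1.80.

Where between reactants and product does this point lie? The two forming bonds have made 17% of their change in bond order on average, and the transition state is early.

Which partner gives electrons to the other? Start with the frontier orbitals: the gap from the HOMO of partner A to the LUMO of partner B at B3LYP-D3(BJ)/def2-SVP, 6.5 eV, is larger than the gap from the HOMO of partner B to the LUMO of partner A at B3LYP-D3(BJ)/def2-SVP, 5.5 eV. The charges on the two molecules answer directly: partner B has given up 0.19 e of charge at the transition state.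

How high is the climb to this structure? Here the level is ωB97M-V/def2-TZVP//B3LYP-D3(BJ)/def2-SVP in the gas phase, energies are told in free energy (low modes after Grimme, 1 M) and a barrier is measured from the separated molecules, save where something else is named. In the calculation, on the geometries optimised at B3LYP-D3(BJ)/def2-SVP, the saddle point's and those of the minima on both sides, the barrier in free energy (low modes after Grimme, 1 M) above the separated molecules in the gas phase comes to 5.1 kcal/mol at B3LYP-D3(BJ)/def2-SVP, 14.3 kcal/mol at B3LYP/6-31G(d), 5.7 kcal/mol at B3LYP-D3(BJ)/6-31G(d), 8.2 kcal/mol at M06-2X/6-311+G(d,p) and 10.3 kcal/mol at ωB97M-V/def2-TZVP.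

Does a continuum around the molecules move that barrier? For one such medium, going from the gas phase to the SMD (solvation model based on density) continuum model of acetonitrile at B3LYP-D3(BJ)/def2-SVP, in electronic energy, moves the barrier, counted from the separated molecules, by 0.4 kcal/mol: the two values count as about the same. For a second, going from the gas phase to the SMD (solvation model based on density) continuum model of toluene at B3LYP-D3(BJ)/def2-SVP, in electronic energy, moves the barrier, counted from the separated molecules, by 0.6 kcal/mol: the two values count as about the same.

Where does the step end? The closed ring lies at a -39.7 kcal/mol reaction energy in free energy (low modes after Grimme, 1 M) between the separate, relaxed molecules of the two sides at ωB97M-V/def2-TZVP//B3LYP-D3(BJ)/def2-SVP in the gas phase.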